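The forecaster thought at once of a ring closing: `C[CH-:8][NH+:3]=[CH2:9].C/[CH:5]=[CH:1]\O>>C[CH:5]1[CH:1](O)[CH2:9][NH:3][CH:8]1C`. Partner A is `[CH2:9]=[NH+:3][CH-:8]C`, which bears N3, C8 and C9, and partner B is `C/[CH:5]=[CH:1]\O`, which bears C1 and C5. Bonds C8-C5 and C1-C9 form. The product is a five-membered ring holding one nitrogen. C8 and C5 each carry a methyl group, C1 carries the hydroxyl group and C9 is a methylene end. No atom is lost between the two sides of the arrow.

The forecaster reasoned that both partners were electron-rich, so the match between them should be imperfect. It argued that a ring closure of this kind should remain easy all the same. The forecaster pictured extra stabilization of the complex of the two partners through the hydroxyl group. From these points the forecaster inferred its barrier.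

The forecaster expected the two new bonds to differ. It reasoned that C1-C9 should be the shorter one because C9 carried no methyl group and C1 only the hydroxyl group. It expected C8-C5 to trail because the methyl groups on C8 and C5 would come near each other as the ring closed. The forecaster argued that C5 and C8 should also repel each other as the nucleophilic enol carbon and the anionic carbon. The forecaster reasoned that C1 should pair with the more electrophilic C9. The forecaster judged the closure strongly exothermic and expected an early transition state with both bonds still long.

Here the calculation takes over, and energies are given in electronic energy at ωB97M-V/def2-TZVP//B3LYP-D3(BJ)/def2-SVP in the gas phase, unless something else is named, and a barrier is counted from the complex of the two partners. For the closure of the ring the calculation gives a reaction energy of -63.7 kcal/mol in electronic energy between the minima at the two ends of the path at ωB97M-V/def2-TZVP//B3LYP-D3(BJ)/def2-SVP in the gas phase. The path runs in one stage. Start with the cost of distorting each partner: the electronic distortion energy of partner A at B3LYP-D3(BJ)/def2-SVP in the gas phase, 10.3 kcal/mol, is larger than that of partner B, 6.5 kcal/mol. The 10.3 kcal/mol of electronic energy to distort partner A, the 6.5 kcal/mol of electronic energy to distort partner B and the electronic interaction energy of -12.9 kcal/mol between them add up to the barrier of 3.9 kcal/mol in electronic energy above the separated molecules at B3LYP-D3(BJ)/def2-SVP in the gas phase. The other count of the climb comes out as a barrier in electronic energy above the complex of the two partners at ωB97M-V/def2-TZVP//B3LYP-D3(BJ)/def2-SVP in the gas phase that comes to 11.3 kcal/mol. The blind forecast of 14.0 kcal/mol for the barrier in electronic energy above the complex of the two partners at ωB97M-V/def2-TZVP//B3LYP-D3(BJ)/def2-SVP in the gas phase was 2.7 kcal/mol too high.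

Turning to the new bonds, the optimised structure has C8-C5 at 2.43 Å at the transition state. The forecast of 2.42 Å for C8-C5 was 0.01 Å too short, which counts as a hit. The other new bond stands with C1-C9 at 2.47 Å. The forecast of 2.20 Å for C1-C9 was 0.27 Å too short. The path carries the same two bonds on to C8-C5 at 1.54 Å at the product end of the path and C1-C9 at 1.55 Å.

By bond order is meant the Wiberg bond order in the IAO basis, by charge the IAO charge, at B3LYP-D3(BJ)/def2-SVP. The calculation finds a C8-C5 bond order of 0.25 at the transition state and a C1-C9 bond order of 0.26. Inside the partners the calculation has a C8-N3 bond order of 1.34 and a C1-C5 bond order of 1.58. C8-C5 has made 25% of its change in bond order, and C1-C9 has made 26% of its change in bond order. The two forming bonds have made 26% of their change in bond order on average. The pair runs with a synchronicity of 0.98 at the transition state, and along the path C8-C5 and C1-C9 change together. The blind forecast that the transition state would be early holds: the transition state is early.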